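One look at `C[C@@]1(CO)C[C@H:3]2[C:5](=O)[O:7][C@@H:8]1[CH:6]=[CH:1]2>>O=[C:5]=[O:7].C[C@@]1(CO)C[CH:3]=[CH:1][CH:6]=[CH:8]1` goes straight to the bridge of C5 and O7. The step drawn here, read from left to right, is a retro-Diels-Alder loss of carbon dioxide from the bicyclic adduct of a 2-pyrone and an alkene. The carbocycle is a six-membered ring, and a two-atom bridge spans it. C5 carries the carbonyl oxygen and is joined to C3, while O7 is joined to C5 and to C8. C1 and C6 share the ring double bond. The quaternary carbon next to C8 carries the methyl and hydroxymethyl groups, and a methylene group links that carbon to C3. Reading across the arrow, C3-C5 and C8-O7 break and the bridge leaves as carbon dioxide. O7-C5 gains double-bond character. In the ring, C3-C1 and C6-C8 each rise to a double bond, and C1-C6 drops to a single bond. The quaternary carbon and the methylene group come through untouched, so the product ring is a cyclohexadiene that still carries the hydroxymethyl group.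

The forecaster pictured the bridge leaving as one unit. The forecaster reasoned that C3-C5 and C8-O7 would break in the same event. The forecaster argued that the carbon-oxygen bond was the more polar and the weaker of the two, so C8-O7 should stand longer than C3-C5 at the transition state. Both bonds should be clearly stretched at that point, since C3 and C8 would have to rehybridize and the new diene would need some conjugation already. The forecaster reasoned that trading a rigid bicycle for a free gas molecule and a conjugated diene would be strongly favourable in free energy. The forecaster judged that this would keep the barrier in check, and it reasoned that so favourable a step should not have a late transition state. The forecaster concluded that the transition state would be central, with C8-O7 the longer of the two bonds. The forecaster inferred a figure for the barrier from that argument, and it guessed a length for each breaking bond.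

Now for what the calculation gives, taken the way one reads a new structure, bond by bond. The reactant has C3-C5 at 1.53 Å at the reactant end of the path. The transition state has C3-C5 at 1.79 Å at the transition state. The forecast of 2.15 Å for C3-C5 proved 0.36 Å too long.

The second breaking bond starts with C8-O7 at 1.45 Å at the reactant end of the path. The transition state has C8-O7 at 2.18 Å at the transition state. The forecast of 2.35 Å for C8-O7 proved 0.17 Å too long.

Lengths are one gauge of the change, and bond orders are another. The bond orders are of Wiberg's kind, in the IAO basis and the charges are IAO charges, at B3LYP-D3(BJ)/def2-SVP. The two breaking bonds show a C3-C5 bond order of 0.58 at the transition state and a C8-O7 bond order of 0.27. Put on a common scale, C3-C5 stands at 38% of its change in bond order, and C8-O7 stands at 70% of its change in bond order. On average the two breaking bonds stand at 54% of their change in bond order. The blind forecast that the transition state would be central holds: this is a central transition state. C8-O7 is further along than C3-C5 at the transition state, and along the path the bonds change in one stage.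

The rest of the array deserves a look too. Around the ring, the transition state shows a C3-C1 bond order of 1.28 at the transition state, a C6-C8 bond order of 1.42 and a C1-C6 bond order of 1.42. The departing bridge has an O7-C5 bond order of 1.51. For its oxygen, the path runs from a charge of -0.34 e on O7 at the reactant end of the path to a charge of -0.44 e on O7 at the transition state. For its carbon, the path runs from a charge of 0.51 e on C5 at the reactant end of the path to a charge of 0.53 e on C5 at the transition state.

That leaves the energy, which is what decides whether a chemist cares about the step. Unless the sentence names something else, read every energy as free energy (harmonic, 1 atm) at ωB97M-V/def2-TZVP on geometries from B3LYP-D3(BJ)/def2-SVP in the gas phase and every barrier as measured from the reactant at its lowest located minimum. Overall the step comes to a reaction energy of -18.7 kcal/mol between the separate, relaxed molecules of the two sides, in free energy (harmonic, 1 atm) at ωB97M-V/def2-TZVP//B3LYP-D3(BJ)/def2-SVP in the gas phase.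

Next comes the question of the surroundings. At B3LYP-D3(BJ)/def2-SVP, in electronic energy, a conductor-like polarizable continuum model of acetonitrile in place of the gas phase lowers the barrier, counted from the reactant at its lowest located minimum, by 1.6 kcal/mol. At B3LYP-D3(BJ)/def2-SVP, in electronic energy, a conductor-like polarizable continuum model of toluene in place of the gas phase moves the barrier, counted from the reactant at its lowest located minimum, by 0.8 kcal/mol: the two values count as about the same.

As for the climb itself, on the geometries optimised at B3LYP-D3(BJ)/def2-SVP, the saddle point's and those of the minima on both sides, the barrier in free energy (harmonic, 1 atm) above the reactant at its lowest located minimum in the gas phase comes to 27.3 kcal/mol at B3LYP-D3(BJ)/def2-SVP, 35.9 kcal/mol at M06-2X/6-31G(d), 31.3 kcal/mol at ωB97X-D/6-311+G(d,p), 34.5 kcal/mol at ωB97X-D/def2-SVP and 33.8 kcal/mol at ωB97M-V/def2-TZVP. The blind forecast of 32.0 kcal/mol for the barrier in free energy (harmonic, 1 atm) above the reactant at its lowest located minimum at ωB97M-V/def2-TZVP//B3LYP-D3(BJ)/def2-SVP in the gas phase proved 1.8 kcal/mol too low, which counts as a hit.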